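In the drawing `COC(=O)[N:6]=[N+:4]=[N-:3].Fc1ccccc1[C:8]#[CH:7]>>COC(=O)[n:6]1[n:4][n:3][cH:7][c:8]1-c1ccccc1F`, N6 of the azide carries an ester group, bonded through its carbonyl carbon, while N3, at the far end of the three-nitrogen chain, carries no substituent. On the alkyne, C8 bears a phenyl ring with a fluorine atom on the ring carbon next to the point of attachment, and C7 bears a hydrogen. Two bonds form, N6-C8 and N3-C7, and they close a five-membered ring made of N6, N4, N3, C7 and C8. In that ring N4 stands between N6 and N3, and C7 keeps its hydrogen. So the ester group ends up on a ring nitrogen, and the fluorinated phenyl ring on the neighbouring ring carbon.

As drawn, from left to right, this step is a 1,3-dipolar cycloaddition of an azide to an alkyne.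

Two things are open at this point. How high is the barrier on the way to this ring, and what energy comes with closing it? And what number does each level of theory give for these two quantities, once the structures are in hand?

The saddle point and the minima on both sides were optimised at B3LYP-D3(BJ)/def2-SVP, in the gas phase. Each further level is a single point on those geometries, and each single point takes the optimised atomic positions as they stand. Unless the sentence names something else, read every energy as electronic energy at B3LYP-D3(BJ)/def2-SVP in the gas phase and every barrier as measured from the separated molecules.

The way from the azide and the alkyne to the saddle point presents a 13.8 kcal/mol barrier at B3LYP-D3(BJ)/def2-SVP in the gas phase, in electronic energy, above the separated molecules. Closing the ring comes with a reaction energy of -65.7 kcal/mol at B3LYP-D3(BJ)/def2-SVP in the gas phase, in electronic energy, between the separate, relaxed molecules of the two sides. Both numbers belong to the level of the geometries. What do the remaining levels give for the same step?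

Three levels remain, and M06-2X/6-31G(d) comes first, as the one whose functional stands alone among them. For the way to the saddle point it gives a 19.1 kcal/mol barrier at M06-2X/6-31G(d)//B3LYP-D3(BJ)/def2-SVP in the gas phase, in electronic energy, above the separated molecules. For the closing of the ring it gives a reaction energy of -70.5 kcal/mol at M06-2X/6-31G(d)//B3LYP-D3(BJ)/def2-SVP in the gas phase, in electronic energy, between the separate, relaxed molecules of the two sides. Set against B3LYP-D3(BJ)/def2-SVP, M06-2X/6-31G(d)//B3LYP-D3(BJ)/def2-SVP raises the barrier, counted from the separated molecules, by 5.3 kcal/mol; both barriers are in electronic energy in the gas phase.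

The last two levels share one functional and differ in basis set. The basis set of the first of them is the one used for the geometries. What does that pair give, taken one basis set at a time? The first of the pair yields a 19.0 kcal/mol barrier at ωB97X-D/def2-SVP//B3LYP-D3(BJ)/def2-SVP in the gas phase, in electronic energy, above the separated molecules. Its figure for the ring closure is a reaction energy of -71.5 kcal/mol at ωB97X-D/def2-SVP//B3LYP-D3(BJ)/def2-SVP in the gas phase, in electronic energy, between the separate, relaxed molecules of the two sides. Set against B3LYP-D3(BJ)/def2-SVP, ωB97X-D/def2-SVP//B3LYP-D3(BJ)/def2-SVP raises the barrier, counted from the separated molecules, by 5.2 kcal/mol; both barriers are in electronic energy in the gas phase.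

The second of the pair yields a 21.0 kcal/mol barrier at ωB97X-D/6-311+G(d,p)//B3LYP-D3(BJ)/def2-SVP in the gas phase, in electronic energy, above the separated molecules. Its figure for the ring closure is a reaction energy of -65.2 kcal/mol at ωB97X-D/6-311+G(d,p)//B3LYP-D3(BJ)/def2-SVP in the gas phase, in electronic energy, between the separate, relaxed molecules of the two sides. Set against B3LYP-D3(BJ)/def2-SVP, ωB97X-D/6-311+G(d,p)//B3LYP-D3(BJ)/def2-SVP raises the barrier, counted from the separated molecules, by 7.2 kcal/mol; both barriers are in electronic energy in the gas phase.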